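`CN1C[C:9](=O)[CH:2]2[NH:6][CH:7]12`

Four atoms carry the whole change: C9, C2, C7 and N6, and at the saddle point the reacting atoms form a ring of four. The starting material `CN1C[C:9](=O)[CH:2]2[NH:6][CH:7]12` has a three-membered ring made of C2, N6 and C7, joined along one edge to a five-membered ring that holds the carbonyl carbon C9. In the product `CN1C[C:9](=O)[NH:6][CH:2]=[CH:7]1` the small ring is gone and a six-membered ring stands in its place, with N6 next to the carbonyl group. Written out, the step is `CN1C[C:9](=O)[CH:2]2[NH:6][CH:7]12>>CN1C[C:9](=O)[NH:6][CH:2]=[CH:7]1`.

Reading the two drawings side by side, N6-C9 forms, C9-C2 breaks and N6-C7 breaks. C7-C2 rises to a double bond. The nitrogen N6 stays on C2 throughout and ends up between C2 and C9, so the carbonyl carbon has in effect changed its neighbour from carbon to nitrogen.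

How high is the climb for this reshuffle? And how much does the answer move when the same structures are handed to another level? To set the terms, what follows is electronic energy at B3LYP-D3(BJ)/def2-SVP in the gas phase wherever nothing else is named, with each barrier counted from the minimum at the reactant end of the path.

For the climb itself, with the saddle point and the minima on both sides kept as optimised at B3LYP-D3(BJ)/def2-SVP, the barrier in electronic energy above the minimum at the reactant end of the path in the gas phase comes to 43.7 kcal/mol at B3LYP-D3(BJ)/def2-SVP, 43.5 kcal/mol at B3LYP/def2-SVP, 45.9 kcal/mol at M06-2X/def2-TZVP and 44.5 kcal/mol at ωB97M-V/def2-TZVP.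

What does the step give back once the saddle point is passed? The geometry's own level yields a reaction energy in electronic energy between the minima at the two ends of the path at B3LYP-D3(BJ)/def2-SVP in the gas phase that comes to -36.6 kcal/mol. Next in line stands a reaction energy in electronic energy between the minima at the two ends of the path at B3LYP/def2-SVP//B3LYP-D3(BJ)/def2-SVP in the gas phase that comes to -36.3 kcal/mol. Then comes a reaction energy in electronic energy between the minima at the two ends of the path at M06-2X/def2-TZVP//B3LYP-D3(BJ)/def2-SVP in the gas phase that comes to -29.3 kcal/mol. The remaining level returns a reaction energy in electronic energy between the minima at the two ends of the path at ωB97M-V/def2-TZVP//B3LYP-D3(BJ)/def2-SVP in the gas phase that comes to -29.0 kcal/mol.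

Now the shifts in the barrier, taken in the same order. Set against B3LYP-D3(BJ)/def2-SVP, B3LYP/def2-SVP//B3LYP-D3(BJ)/def2-SVP moves the barrier, counted from the minimum at the reactant end of the path, by 0.2 kcal/mol, which counts as about the same, both in electronic energy in the gas phase. Set against B3LYP-D3(BJ)/def2-SVP, M06-2X/def2-TZVP//B3LYP-D3(BJ)/def2-SVP raises the barrier, counted from the minimum at the reactant end of the path, by 2.3 kcal/mol, both in electronic energy in the gas phase. Set against B3LYP-D3(BJ)/def2-SVP, ωB97M-V/def2-TZVP//B3LYP-D3(BJ)/def2-SVP moves the barrier, counted from the minimum at the reactant end of the path, by 0.9 kcal/mol, which counts as about the same, both in electronic energy in the gas phase.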